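Look at what is drawn: `CC[C:9]#[C:6]CC.C[B:1](C)[Cl:2]>>CC/[C:9](=[C:6](\CC)[Cl:2])[B:1](C)C`. On the left you have an alkyne whose two carbons, C9 and C6, each carry an ethyl group, and a boron atom, B1, that carries two methyl groups and the chlorine Cl2. What must change? On the right, C9-B1 is a new bond and C6-Cl2 is a new bond, while B1-Cl2 is lost. C9-C6 is drawn triple on the left and double on the right. Each ethyl group stays on its carbon, and both methyl groups stay on boron.

As drawn, from left to right, this step is a haloboration of an alkyne, boron and the halogen adding to one side over four centres.

So what do you want to know about this step? How high does the path climb on its way from the two molecules to the saddle point? And when somebody quotes "the barrier", which number do they mean, given that one saddle point can carry several?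

Let us fix a convention before any number appears: unless the sentence names something else, read every energy as electronic energy at ωB97M-V/def2-TZVP on geometries from B3LYP-D3(BJ)/def2-SVP in the gas phase and every barrier as measured from the separated molecules. On that footing, the calculation places the saddle point at a 13.3 kcal/mol barrier in electronic energy above the separated molecules at ωB97M-V/def2-TZVP//B3LYP-D3(BJ)/def2-SVP in the gas phase.

Now keep the saddle point and the two separated molecules in view, and walk through the kinds of energy one at a time. What does zero-point energy do to the number? You get a 14.5 kcal/mol barrier in electronic energy with zero-point energy above the separated molecules at ωB97M-V/def2-TZVP//B3LYP-D3(BJ)/def2-SVP in the gas phase. And enthalpy? Here the step carries a 13.6 kcal/mol barrier in enthalpy above the separated molecules at ωB97M-V/def2-TZVP//B3LYP-D3(BJ)/def2-SVP in the gas phase.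

The free energy of activation is the free energy of the saddle point minus that of the separated molecules, the quantity that enters the rate of a step. For this step you find a 29.2 kcal/mol barrier in free energy (harmonic, 1 atm) above the separated molecules at ωB97M-V/def2-TZVP//B3LYP-D3(BJ)/def2-SVP in the gas phase. What about the low modes? Give them their own treatment and you arrive at a 28.4 kcal/mol barrier in free energy (low modes after Grimme, 1 atm) above the separated molecules at ωB97M-V/def2-TZVP//B3LYP-D3(BJ)/def2-SVP in the gas phase.

And the standard state? Switch it, and the harmonic treatment stands at a 27.3 kcal/mol barrier in free energy (harmonic, 1 M) above the separated molecules at ωB97M-V/def2-TZVP//B3LYP-D3(BJ)/def2-SVP in the gas phase. The low-mode treatment then stands at a 26.5 kcal/mol barrier in free energy (low modes after Grimme, 1 M) above the separated molecules at ωB97M-V/def2-TZVP//B3LYP-D3(BJ)/def2-SVP in the gas phase.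

Where does the step lead? The path ends with a reaction energy of 1.3 kcal/mol in electronic energy between the minima at the two ends of the path at ωB97M-V/def2-TZVP//B3LYP-D3(BJ)/def2-SVP in the gas phase. It also carries a reaction energy of 0.1 kcal/mol in electronic energy between the minima at the two ends of the path at B3LYP-D3(BJ)/def2-SVP in the gas phase.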